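`O([C@@]12c3c[c:4]c(OC[CH:2]=[CH2:9])nc3C[C@@H](C=C(C1)C)/C2=C\C)C(=O)C`

How close must C4 come to C2 for this ring to close, and what does that cost? I write the step out: `O([C@@]12c3c[c:4]c(OC[CH:2]=[CH2:9])nc3C[C@@H](C=C(C1)C)/C2=C\C)C(=O)C>>C1[C@@H]2Cc3nc4[c:4]([C@H:2]([CH2:9])CO4)cc3[C@@](CC=1C)(OC(=O)C)/C2=C/C`.

I read the left side. C4 is a carbon of the six-membered ring that holds the nitrogen, and it carries an open valence. Its neighbour in that ring bears an oxygen. That oxygen holds a methylene carbon, and the methylene carbon holds C2. C2 bears one hydrogen and is double-bonded to C9, the terminal carbon.

Now the right side. One bond forms, C2-C4. C9-C2 turns into a single bond. The oxygen and the methylene carbon now sit in a new ring. C9 stands outside that ring as a methylene carbon with the open valence. As drawn, the step is a five-membered ring closure by an aryl radical on an allyl group.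

I go to the transition state. How long is the forming bond there, and how long is the double bond? The computed structure has C2-C4 at 2.29 Å at the saddle and C9-C2 at 1.34 Å at the saddle point. I set the two neighbouring pictures beside it. The reactant side shows C9-C2 measuring 1.32 Å in the path's first minimum. The product side shows a C2-C4 distance of 1.51 Å at the product end of the path and C9-C2 at 1.48 Å at the path's end.

Now I turn to the cost, where counting starts at the minimum on the reactant side, with gas-phase electronic energy. The origin of structures and energies is OrbMol v2, a neural network potential. How large is the barrier? This ring closure has a barrier of 3.1 kcal/mol. And where does the step finish? I write down a reaction energy of -33.9 kcal/mol from one end of the path to the other. The barrier belongs to one initial conformer. The potential aims to copy ωB97M-V with def2-TZVPD.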